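`O=[C:6]1[CH2:9][C@@:1](c2ccccc2)(c2ccc(Cl)cc2)[O:7]1`

Start with the drawing. C1 carries a phenyl group and a para-chlorophenyl group. It is bonded to the ring oxygen O7 and to the methylene carbon C9. C6 is the carbonyl carbon, bonded to both C9 and O7. That makes a ring of four atoms.

The reaction as drawn: `O=[C:6]1[CH2:9][C@@:1](c2ccccc2)(c2ccc(Cl)cc2)[O:7]1>>O=[C:6]=[O:7].Clc1ccc([C:1](c2ccccc2)=[CH2:9])cc1`

The step drawn here, read from left to right, is a loss of carbon dioxide from a beta-lactone ([2+2] cycloreversion to an alkene).

Reading the two sides, C9-C6 breaks and C1-O7 breaks. C9-C1 rises to a double bond and O7-C6 rises to a double bond. Out come carbon dioxide and the diaryl alkene.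

What to anticipate from the structures alone? The forecaster reasoned that positive charge building on C1 would spread over both aryl rings as C1-O7 stretches. It reasoned that the negative charge should sit on O7. The forecaster pictured a strongly asynchronous step with the carbon-oxygen bond well ahead of the carbon-carbon bond. It expected this diaryl lactone to lose carbon dioxide far more easily than an unsubstituted four-membered lactone.

For the overall energy, the forecaster thought that opening the four-membered ring and forming the two strong double bonds of carbon dioxide should release energy. It reasoned that conjugation of the alkene with both aryl rings should help too. It assumed that trading a carbon-oxygen single bond and a carbon-carbon single bond for pi bonds would cost some of that back. The forecaster concluded that the step should be clearly downhill but not enormously so.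

Now the energies. Barriers are counted from the reactant at its lowest located minimum; unless something else is named they are given in electronic energy, in the gas phase, at ωB97M-V/def2-TZVP//B3LYP-D3(BJ)/def2-SVP.

For the climb itself, the calculation arrives at a barrier in electronic energy above the reactant at its lowest located minimum at ωB97M-V/def2-TZVP//B3LYP-D3(BJ)/def2-SVP in the gas phase that comes to 34.6 kcal/mol. The blind forecast of 27.0 kcal/mol for the barrier in electronic energy above the reactant at its lowest located minimum at ωB97M-V/def2-TZVP//B3LYP-D3(BJ)/def2-SVP in the gas phase lies 7.6 kcal/mol under the calculated value.

Next, the same saddle point at other levels. Keeping the structures of the saddle point and of the minima on both sides as B3LYP-D3(BJ)/def2-SVP gave them, the barrier in electronic energy above the reactant at its lowest located minimum in the gas phase is 27.0 kcal/mol at B3LYP-D3(BJ)/def2-SVP, 23.1 kcal/mol at B3LYP-D3(BJ)/def2-TZVP, 32.8 kcal/mol at PBE0-D3(BJ)/def2-SVP, 36.9 kcal/mol at ωB97X-D/def2-SVP and 34.6 kcal/mol at ωB97M-V/def2-TZVP.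

Each shift against the geometry's own level is worth noting separately. The basis set goes first. Going from B3LYP-D3(BJ)/def2-SVP to B3LYP-D3(BJ)/def2-TZVP//B3LYP-D3(BJ)/def2-SVP, in electronic energy in the gas phase, lowers the barrier, counted from the reactant at its lowest located minimum, by 3.9 kcal/mol.

Then the change of functional at the same basis set. Going from B3LYP-D3(BJ)/def2-SVP to PBE0-D3(BJ)/def2-SVP//B3LYP-D3(BJ)/def2-SVP, in electronic energy in the gas phase, raises the barrier, counted from the reactant at its lowest located minimum, by 5.7 kcal/mol, and going from B3LYP-D3(BJ)/def2-SVP to ωB97X-D/def2-SVP//B3LYP-D3(BJ)/def2-SVP, in electronic energy in the gas phase, raises the barrier, counted from the reactant at its lowest located minimum, by 9.9 kcal/mol.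

Last come the continuum models, two for each of two solvents. Going from the gas phase to a conductor-like polarizable continuum model of acetonitrile at B3LYP-D3(BJ)/def2-SVP, in electronic energy, lowers the barrier, counted from the reactant at its lowest located minimum, by 6.9 kcal/mol, and going from the gas phase to the SMD (solvation model based on density) continuum model of acetonitrile at B3LYP-D3(BJ)/def2-SVP, in electronic energy, lowers the barrier, counted from the reactant at its lowest located minimum, by 5.6 kcal/mol.

Then the other solvent, with the same two models. Going from the gas phase to a conductor-like polarizable continuum model of toluene at B3LYP-D3(BJ)/def2-SVP, in electronic energy, lowers the barrier, counted from the reactant at its lowest located minimum, by 3.5 kcal/mol, and going from the gas phase to the SMD (solvation model based on density) continuum model of toluene at B3LYP-D3(BJ)/def2-SVP, in electronic energy, lowers the barrier, counted from the reactant at its lowest located minimum, by 2.8 kcal/mol.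

Now where the step leads. The path ends with a -14.1 kcal/mol reaction energy in electronic energy between the minima at the two ends of the path at ωB97M-V/def2-TZVP//B3LYP-D3(BJ)/def2-SVP in the gas phase. The geometry's own level has a -17.3 kcal/mol reaction energy in electronic energy between the minima at the two ends of the path at B3LYP-D3(BJ)/def2-SVP in the gas phase. Next comes a -10.7 kcal/mol reaction energy in electronic energy between the separate, relaxed molecules of the two sides at ωB97M-V/def2-TZVP//B3LYP-D3(BJ)/def2-SVP in the gas phase. The blind forecast of -18.0 kcal/mol for the reaction energy in electronic energy between the separate, relaxed molecules of the two sides at ωB97M-V/def2-TZVP//B3LYP-D3(BJ)/def2-SVP in the gas phase lies 7.3 kcal/mol under the calculated value.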